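A: The bonds to settle in `COc1cccc([C:5]([CH2:4][CH2:9][CH:3]=[CH2:7])=[CH2:1])c1>>COc1cccc([C:5](=[CH2:4])[CH2:1][CH2:7][CH:3]=[CH2:9])c1` are C7-C1, which forms, and C9-C4, which breaks.

B: And the double bonds on the chain?

A: C5-C1 drops to a single bond while C4-C5 rises to a double bond; likewise, C7-C3 drops to a single bond while C3-C9 rises to a double bond. An aryl ring bearing a methoxy group stands on C5 on both sides of the arrow.

B: What class of step is that?

A: As drawn, from left to right, this step is a Cope rearrangement. The molecules on the two sides of this step are the same, though atoms have changed places: the step is degenerate.

B: Where were the structures found?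

A: The saddle point and the minima on both sides were optimised at B3LYP-D3(BJ)/def2-SVP in gas phase. At the saddle point the reacting atoms form a ring of six atoms, chair in shape.

B: Two questions, then. How high is the barrier at that level? And what does each other level give as a single point on those optimised structures?

A: For the energies, unless the sentence names something else, read every energy as electronic energy at B3LYP-D3(BJ)/def2-SVP in the gas phase and every barrier as measured from the reactant at its lowest located minimum. The calculation gives a barrier of 30.0 kcal/mol in electronic energy above the reactant at its lowest located minimum at B3LYP-D3(BJ)/def2-SVP in the gas phase. Beside it stands a 0.1 kcal/mol reaction energy in electronic energy between the reactant and the product, each at its lowest located minimum at B3LYP-D3(BJ)/def2-SVP in the gas phase.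

B: Now change the basis set alone. What comes out?

A: That step brings a barrier of 29.5 kcal/mol in electronic energy above the reactant at its lowest located minimum at B3LYP-D3(BJ)/6-31G(d)//B3LYP-D3(BJ)/def2-SVP in the gas phase. With it comes a 0.1 kcal/mol reaction energy in electronic energy between the reactant and the product, each at its lowest located minimum at B3LYP-D3(BJ)/6-31G(d)//B3LYP-D3(BJ)/def2-SVP in the gas phase. From B3LYP-D3(BJ)/def2-SVP to B3LYP-D3(BJ)/6-31G(d)//B3LYP-D3(BJ)/def2-SVP the barrier, counted from the reactant at its lowest located minimum, moves by 0.5 kcal/mol: the two values count as about the same; both barriers are in electronic energy in the gas phase.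

B: Which other level uses that basis set?

A: The remaining one, which yields a barrier of 30.6 kcal/mol in electronic energy above the reactant at its lowest located minimum at B3LYP/6-31G(d)//B3LYP-D3(BJ)/def2-SVP in the gas phase. Its companion is a 0.0 kcal/mol reaction energy in electronic energy between the reactant and the product, each at its lowest located minimum at B3LYP/6-31G(d)//B3LYP-D3(BJ)/def2-SVP in the gas phase. From B3LYP-D3(BJ)/def2-SVP to B3LYP/6-31G(d)//B3LYP-D3(BJ)/def2-SVP the barrier, counted from the reactant at its lowest located minimum, moves by 0.6 kcal/mol: the two values count as about the same; both barriers are in electronic energy in the gas phase.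

B: Back to the basis set of the optimisation, with another functional. What then?

A: The calculation now returns a barrier of 27.8 kcal/mol in electronic energy above the reactant at its lowest located minimum at PBE0-D3(BJ)/def2-SVP//B3LYP-D3(BJ)/def2-SVP in the gas phase. Alongside it stands a 0.1 kcal/mol reaction energy in electronic energy between the reactant and the product, each at its lowest located minimum at PBE0-D3(BJ)/def2-SVP//B3LYP-D3(BJ)/def2-SVP in the gas phase. From B3LYP-D3(BJ)/def2-SVP to PBE0-D3(BJ)/def2-SVP//B3LYP-D3(BJ)/def2-SVP the barrier, counted from the reactant at its lowest located minimum, falls by 2.2 kcal/mol; both barriers are in electronic energy in the gas phase.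

B: And the last level, with a functional and a basis set of its own?

A: There the saddle point lies at a barrier of 35.1 kcal/mol in electronic energy above the reactant at its lowest located minimum at ωB97X-D/def2-TZVP//B3LYP-D3(BJ)/def2-SVP in the gas phase. The two sides are separated by a 0.1 kcal/mol reaction energy in electronic energy between the reactant and the product, each at its lowest located minimum at ωB97X-D/def2-TZVP//B3LYP-D3(BJ)/def2-SVP in the gas phase. From B3LYP-D3(BJ)/def2-SVP to ωB97X-D/def2-TZVP//B3LYP-D3(BJ)/def2-SVP the barrier, counted from the reactant at its lowest located minimum, rises by 5.1 kcal/mol; both barriers are in electronic energy in the gas phase.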